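`CN(C)C(=O)c1cccc(-[n:2]2[n:1][n:9][c:6](C)[n:5]2)c1`

Two bonds have to break and none has to form: C6-N9 and N2-N1 are both lost from the same ring, which opens at these two places and releases N1 and N9 as a molecule of dinitrogen, `[N:9]#[N:1]`. The whole change is written `CN(C)C(=O)c1cccc(-[n:2]2[n:1][n:9][c:6](C)[n:5]2)c1>>CN(C)C(=O)c1cccc([N-:2][N+:5]#[C:6]C)c1.[N:9]#[N:1]`. The reactant, `CN(C)C(=O)c1cccc(-[n:2]2[n:1][n:9][c:6](C)[n:5]2)c1`, is a neutral molecule with two rings joined by a single bond. One is a five-membered tetrazole ring of four nitrogen atoms and one carbon atom; the other is a six-membered benzene ring. Going round the tetrazole ring, N2 is bonded to N1, N1 to N9, N9 to C6, C6 to N5, and N5 back to N2. N2 carries the benzene ring and C6 carries a methyl group, while N1, N9 and N5 carry no substituent. The two substituted ring atoms are separated by N5 on one side and by N1 and N9 on the other. The benzene ring holds one further group, a dimethylamide group, attached through its carbonyl carbon at the position meta to N2. The fragment left behind is the open-chain product `CN(C)C(=O)c1cccc([N-:2][N+:5]#[C:6]C)c1`, a nitrile imine whose chain runs from the benzene ring through N2, N5 and C6 to the methyl group. N5 stays bonded to both N2 and C6. C6-N5, a ring bond in the reactant, is drawn as a carbon-nitrogen triple bond in this product, and N1-N9 is drawn as the triple bond of dinitrogen. In the drawn product N2 bears a formal negative charge and N5 a formal positive charge, so the chain is neutral overall. The methyl group remains on C6 at one end of the chain. The benzene ring remains on N2 at the other end, with the dimethylamide group still in its meta position.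

This reaction's class has a card, which rests on 39 reactions of our own computing; each is, as drawn, a loss of dinitrogen from a 2,5-disubstituted tetrazole to a nitrile imine, and has a path that joins its two ends; all of them have an acceptor group, an alkyl group or a substituted alkyl group as their varied group; the card was counted without this reaction, of which the same holds. At ωB97M-V/def2-TZVP//B3LYP-D3(BJ)/def2-SVP in the gas phase, all energies are electronic; a barrier counts from the minimum at the reactant end of the path. On the card the middle eight tenths of the barriers run from 45.7 kcal/mol to 52.9 kcal/mol, around a median of 51.5 kcal/mol: that median is the estimate for this reaction. How far such an estimate carries, the members show: left out in turn and given the median of the others, they are missed by 2.3 kcal/mol on the mean; for 79% of them the estimate lies within two kcal/mol. This reaction's barrier from the calculation itself is 46.0 kcal/mol. That lies inside the span of the card's middle eight tenths. The estimate missed by 5.5 kcal/mol, too high; that is larger than the card's mean error of 2.3 kcal/mol. At the saddle point, C6-N9: between 1.78 Å and 1.83 Å in eight of ten of the card's reactions, 1.81 Å in their median, which is the estimate, 1.78 Å in the calculation, 0.03 Å apart; N2-N1: between 2.13 Å and 2.26 Å in eight of ten of the card's reactions, 2.16 Å in their median, which is the estimate, 2.19 Å in the calculation, 0.03 Å apart. As judged by how far its bonds have changed, the saddle point is late.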